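`C=[CH:13][C@H:3](O)[C:12](=[O:14])[N:5](C)C>>O[CH:3]=[C:12]=[O:14].C=[CH:13][N:5](C)C` is my first reaction, and `C=C(C[CH:11]([OH:15])[CH3:7])[C:9](=O)[OH:8]>>C=C(C[CH:11]=[O:15])[C:9](=O)[CH3:7].[OH2:8]` is my second reaction. Which has the higher barrier, the breakup of a hydroxy amide into a ketene and an enamine or the breakup of a hydroxy acid into a keto aldehyde and water, and does the answer stay the same from electronic energy to free energy?

I start with the amide and read it from the left. A methylene end is doubly bonded to C13, which makes a vinyl group. C13 is joined to C3. C3 is a stereocentre: it bears a hydroxyl group, one hydrogen and C12. C12 is a carbonyl carbon, doubly bonded to O14 and singly bonded to N5. N5 carries two methyl groups, and that completes a dimethylamide group. The molecule is an open chain: vinyl group, hydroxyl-bearing carbon, amide. No ring is drawn. Nine heavy atoms. I count eleven bonds to hydrogen: two on the methylene end, one on C13, one on C3, one on the hydroxyl oxygen, six on the methyl groups.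

Now the product side. Two molecules stand there. One has N5 with its two methyl groups, and N5 now sits on C13. The vinyl group has stayed whole, and the molecule is an enamine. The other has C3, C12 and O14 in a row, with C3 doubly bonded to C12 and C12 doubly bonded to O14. That is a ketene, and the hydroxyl group is still on C3. The stereocentre at C3 is gone. I commit to the bond list. N5-C13 forms. C3-C13 breaks. N5-C12 breaks. One new bond, two lost. C3-C12 rises to a double bond. C12-O14 is drawn double on both sides. The two ends of the chain join, and the middle goes off as the ketene. Every hydrogen stays on its atom. In the calculation's transition state, four of the five named atoms form a ring: N5, C13, C3 and C12. C12-O14 lies outside it.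

Now the acid. A methylene end is doubly bonded to a central carbon. That carbon carries two groups. One is the carboxyl group, with C9 as its carbon and O8 as its hydroxyl oxygen. The other is a methylene link to C11. C11 bears one hydrogen, the methyl carbon C7 and a hydroxyl group, O15 with H15 on it. The molecule is a hydroxy acid, branched at the central carbon. Again no ring is drawn, and again I find nine heavy atoms. I count ten bonds to hydrogen: two on the methylene end, two on the link, one on C11, three on C7, one on O15, one on O8.

The product side again shows two molecules. One is water: O8 with the former H15 on it, beside the hydrogen that O8 already had. The other keeps the methylene end and the central carbon. C9 now bears C7, and that is a methyl ketone. C11 is now an aldehyde carbon. Bond list again. C7-C9 forms. O8-H15 forms. C11-C7 breaks. O15-H15 breaks. C9-O8 breaks. Two new bonds, three lost. C11-O15 rises to a double bond. The methyl group has passed from C11 to C9. The acid's hydroxyl oxygen has left C9. H15 has passed from O15 to O8. At the transition state the reacting atoms form a ring of six atoms: C7, C9, O8, H15, O15 and C11. Each changing bond is a side of that ring.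

Now the two drawings as a pair. Each starts as one open chain with nine heavy atoms. Each bears a hydroxyl group and a carbonyl carbon with one further heteroatom on it. Each ends as two molecules. In each, that heteroatom leaves the carbonyl carbon. The heteroatom is nitrogen in the amide and oxygen in the acid. The amide's hydroxyl group stays whole; the acid's alcohol group ends as an aldehyde. The amide's heavy atoms divide four and five between its products; the acid's divide eight and one. The amide's carbonyl carbon ends with two double bonds; the acid's ends in a ketone with a new carbon neighbour. The transition-state ring has four atoms in the amide's case and six in the acid's.

I set the two drawings side by side: in the second reaction a hydrogen is among the atoms whose bonds form or break, in the first reaction none is; both start from one molecule and end as more than one; the two are paired because their electronic barriers lie within 5.0 kcal/mol, their heavy atoms within three, they share no molecule and are not of one class. Each drawing keeps its methylene end doubly bonded through the whole change.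

All barriers here stand at ωB97M-V/def2-TZVP on geometries from B3LYP-D3(BJ)/def2-SVP in the gas phase; each barrier is counted from the minimum at the reactant end of the path. A frequency calculation at B3LYP-D3(BJ)/def2-SVP gives the zero-point and thermal terms; the temperature is 298.15 K.

The barrier of the first reaction, kind by kind, in kcal/mol: 91.7 (electronic energy), 89.2 (with zero-point energy), 88.8 (enthalpy), 90.6 (free energy, harmonic, 1 atm), 90.1 (free energy, low modes after Grimme, 1 M). For the second reaction, in kcal/mol: 93.0 in electronic energy, 87.2 with zero-point energy, 87.2 as an enthalpy, 88.1 as a free energy (harmonic, 1 atm), 87.4 as a free energy (low modes after Grimme, 1 M).

From 1 atm to 1 M neither free-energy barrier moves: in each reaction one species becomes one saddle point. Apart from the standard state, the last step moves the first reaction's barrier by about -0.4 and the second's by about -0.6 kcal/mol: the low modes' treatment after Grimme.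

The second reaction's barrier is the higher by 1.3 kcal/mol in electronic energy and the lower by 2.7 kcal/mol in free energy (low modes after Grimme, 1 M): the two have changed places. Step by step, the first reaction's barrier less the second's changes by +3.3 with zero-point energy, by -0.4 on the way to enthalpy, by +0.9 on the way to free energy and by +0.2 kcal/mol in the last step: together +4.0 kcal/mol, from -1.3 kcal/mol in electronic energy to +2.7 kcal/mol in free energy (low modes after Grimme, 1 M); a plus raises the first reaction's barrier against the second's. Of the four steps zero-point energy moves the gap most; in 81 of every 100 pairs of this kind (a hydrogen at the changing bonds in one reaction alone; both from one molecule to more than one) drawn as this one is, computed alike, in which one step leads at all, the same step leads. Zero-point energy shifts the second reaction's barrier by -5.8 and the first reaction's by -2.5 kcal/mol; 3.3 kcal/mol lies between the two steps, and the lower one is the second reaction's.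

In the drawing of the hydroxy acid, O15-H15 sits in the hydroxyl group on C11, the carbon that carries the methyl group. The first reaction has eleven modes above 2,500 cm-1 in the reactant and eleven at the saddle point; the second has ten and nine; in both the first count equals the number of bonds to hydrogen atoms; O15-H15, the one bond to hydrogen that breaks in the second reaction, stands beside one such mode that is missing at its saddle point; the first reaction has no bond to hydrogen that breaks and keeps every such mode. Now the two reactions again, the bonds to hydrogen on one side and everything else on the other: the modes above 2,500 cm-1 move the first reaction's barrier by +0.3 and the second's by -5.2 kcal/mol: the second reaction's part is the lower by 5.5 kcal/mol; all other modes together move the first's by -2.8 and the second's by -0.6 kcal/mol. Last, the amide beside the hydroxy acid: in this pair, as in 82 of 100 of its kind, the lower zero-point step is that of the reaction with a hydrogen among the atoms whose bonds form or break; here every pair of the kind is counted, whichever step leads, and only the two zero-point steps are compared. Stretches of bonds to hydrogen make up the modes above 2,500 cm-1; the second reaction's saddle point has one such stretch fewer than the reactant, that of the bond to hydrogen that breaks, and that stretch's zero-point energy comes off the barrier; all other modes together take back 2.2 kcal/mol of the 5.5 kcal/mol that the modes above 2,500 cm-1 put between the two zero-point steps.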